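Question: how far along its path from reactant to products does the saddle point of this step lie, and where does that place the step among the others of its class?

In the reactant, `C[c:7]1[n:9][n:3][n:4](-c2ccc(-c3ccccn3)cc2)[n:2]1`, a methyl group sits on C7 and an aryl group sits on N4. That aryl group is a benzene ring that carries, para to N4, a pyridine ring, joined through the carbon next to the pyridine nitrogen. The atoms N2, N3 and N9 carry no substituent, and each is bonded to ring atoms alone. The ring neighbours of N2 are C7 and N4, so N2 stands next to both substituted atoms. N9 has C7 and N3 as neighbours, and N3 has N9 and N4. The reactant holds a five-membered ring of one carbon and four nitrogens. The products are `C[C:7]#[N+:2][N-:4]c1ccc(-c2ccccn2)cc1` and `[N:9]#[N:3]`.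

The step drawn here, read from left to right, is a loss of dinitrogen from a 2,5-disubstituted tetrazole to a nitrile imine.

Two ring bonds break: C7-N9 and N4-N3. The atoms N9 and N3, bonded to each other in the ring, leave as one molecule, dinitrogen, and N3-N9 is drawn there as a triple bond. The other three ring atoms stay joined as an open chain, in the sequence C7, N2, N4. In that chain C7-N2 is drawn as a triple bond. The methyl group stays on C7, and the aryl group stays on N4. N2 and N4 remain neighbours. N2 now bears a formal positive charge and N4 a formal negative charge. The reactant is drawn with no formal charges, and the two charges of the chain product cancel, so both sides of the step are neutral. The benzene ring and the pyridine ring are drawn alike on both sides, and none of their bonds is among those that change. One molecule goes to two. How far have C7-N9 and N4-N3 come at the saddle point, and how does that stand beside the energy of the step?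

How far a bond has come means the share that it has made of its change in Wiberg bond order between the path's two ends; energies are electronic, at B3LYP-D3(BJ)/def2-SVP, in the gas phase, counted from the minimum at the reactant end of the path.

This step's barrier is 38.8 kcal/mol and its reaction energy +17.9 kcal/mol.

The saddle point has C7-N9 at 1.78 Å (bond order 0.54) and N4-N3 at 2.19 Å (bond order 0.30).

68%: so far, on the mean, the two breaking bonds have come at the saddle point; over 74 steps of the class, computed alike, the median is 68%, and the middle eight tenths run from 67% to 71%: this step lies at that median.

Of these steps the half with a reaction energy of +20.4 kcal/mol or under has its saddle points at a median of 68%, the other half at 69%: within a point of each other: in this class the two halves do not part; this step is of the less uphill half.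

Three classes, computed alike and ordered by their median reaction energies, each with that median and, behind it, the median of how far the bonds have come at its saddle points: an allylboration of an aldehyde, 67 steps: -36.4 kcal/mol, 38%; a 6 pi electrocyclic ring closure, 174 steps: -22.7 kcal/mol, 40%; this step's class, 74 steps: +20.4 kcal/mol, 68%.

Within 3 points of the median of this step's class: there lie eight of ten or more of its steps, and so much a next step of the class has to allow for.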